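`O[CH:2]=[O:8].CC(C)[CH:5]([OH:1])[CH3:4]`

The ring of reacting atoms at the saddle point has six members, C2, O8, H1, O1, C5 and C4, and the step as drawn is `O[CH:2]=[O:8].CC(C)[CH:5]([OH:1])[CH3:4]>>CC(C)[CH:5]=[O:1].O[CH:2]([OH:8])[CH3:4]`. Sorted by what happens to the bonds, this step stands with steps that start from two molecules, from a public data set, recomputed at one level, in which likewise a carbon-carbon bond forms, a hydrogen-oxygen bond forms, a carbon-carbon bond breaks, a hydrogen-oxygen bond breaks, a carbon-oxygen single bond becomes a double bond and a carbon-oxygen double bond becomes a single bond. Of a structure only the changing bonds, and which of them have an atom in common, decide on membership; 10 non-hydrogen atoms is the largest member's size.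

What are the two molecules? One is formic acid. Its C2 carries a hydroxyl group, a hydrogen and a double bond to O8. The other is a secondary alcohol. Its C5 carries a hydrogen, an isopropyl group, the methyl carbon C4 with three hydrogens, and O1, and O1 carries H1. Neither molecule has a formal charge.

Which bonds change between these atoms? C2-C4 forms, joining the acid carbon to the methyl carbon. O8-H1 forms, joining the carbonyl oxygen of the acid to the hydroxyl hydrogen of the alcohol. C4-C5 breaks, which parts the methyl carbon from the alcohol carbon. H1-O1 breaks, at the hydroxyl group of the alcohol. C5-O1 rises to a double bond. C2-O8 drops to a single bond.

What is new in the products? One is an aldehyde, whose C5 now bears a hydrogen, the isopropyl group and the double bond to O1. The other is a geminal diol, whose C2 now bears two hydroxyl groups, a hydrogen and the methyl group of C4.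

In this class two molecules meet at the saddle point; level, geometries and harmonic frequencies: B3LYP-D3(BJ)/def2-SVP; ideal gases, 298.15 K, 1 atm each; barriers count from the separated molecules. Three terms lead from the electronic barrier to the free energy of activation: zero-point energy, thermal enthalpy, and minus the temperature times the entropy, each as a change. This step's barrier is 67.4 kcal/mol in electronic energy and 76.5 kcal/mol in free energy: a correction of +9.1 kcal/mol. By itself the entropy term is +12.1 kcal/mol: two molecules that moved freely are one unit at the saddle point, and that motion is now vibration.

Four in five of 109 counted steps of the class show a correction from +9.4 kcal/mol to +12.7 kcal/mol, median +10.8 kcal/mol; this step's correction lies under that range. A margin of 1.9 kcal/mol around the electronic barrier plus 10.8 kcal/mol took in at least four in five of these steps: keep it for a further step. For this step the sum is 78.2 kcal/mol, the computed barrier 76.5 kcal/mol: a gap of 1.7 kcal/mol, inside the margin; the margin is the longer of that range's two sides from the median, so a step beyond the end nearer the median can still lie inside it. For steps of this kind the more reliable ωB97M-V/def2-TZVP puts the electronic barrier about 10 kcal/mol higher than B3LYP-D3(BJ)/def2-SVP does, which would make it about 77 kcal/mol for this step.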